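Across `C[C:6](=[CH2:2])[C:7](c1ccc(Br)cc1)=[N+:1]=[N-:3]>>C[C:6]1=[C:7](c2ccc(Br)cc2)[N:1]=[N:3][CH2:2]1`, no bond has to be broken outright and one has to be made: C2-N3 forms and closes a ring.

The step drawn here, read from left to right, is a 1,5-electrocyclisation of a vinyldiazo compound to a 3H-pyrazole.

What is the molecule on the left? It is an open chain that runs from C2 through C6, C7 and N1 to N3. C2 is a methylene end, with two hydrogens and a double bond to C6. C6 carries a methyl group. C7 carries a para-bromophenyl group and holds a double bond to N1. N1 bears a formal positive charge, N3 bears a formal negative charge, and the two nitrogens are joined by a double bond.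

What is the molecule on the right? It is a neutral five-membered ring of three carbons and two nitrogens. In it, C2 is a methylene group between C6 and N3, and N1 holds a single bond to C7 and a double bond to N3.

What becomes of the carbon skeleton? C2-C6 drops to a single bond. C6-C7, drawn single on the left, rises to a double bond.

One set of geometries, optimised at B3LYP-D3(BJ)/def2-SVP, serves both levels; by reaction energy is meant the difference between the reactant and the product, each at its lowest located minimum; the comparison is of electronic energies in the gas phase. For this step the calculation gives a reaction energy of -11.3 kcal/mol at B3LYP/def2-SVP and of -10.9 kcal/mol at B3LYP-D3(BJ)/def2-SVP: a shift of +0.4 kcal/mol. Over 97 counted steps of this class, the shift has a median of +0.4 kcal/mol, eight of ten from 0.0 kcal/mol to +0.7 kcal/mol; this step is among those counted and lies inside that span. With a further step of this class in hand, its reaction energy at B3LYP/def2-SVP plus 0.4 kcal/mol stands for the one at B3LYP-D3(BJ)/def2-SVP, with a margin of 0.4 kcal/mol, that span's farthest reach from its median; the margin is on the shift between the two levels alone, not on how accurate either level is. On this step -11.3 kcal/mol plus 0.4 kcal/mol gives -10.9 kcal/mol, which is the value computed at B3LYP-D3(BJ)/def2-SVP to the tenth.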